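Step to think through, for my own later use: `CC(=O)CC[S:9]C.C[C:6](=[O:1])[O:2][OH:4]>>CC(=O)CC[S@:9](C)=[O:4].C[C:6]([OH:1])=[O:2]`.

On seeing the structures, the forecaster thought that S9 with its two alkyl groups and two lone pairs would be a soft and rather strong nucleophile. It should attack O4 along the axis of the weak O4-O2 bond and push electron density into the antibonding orbital of that bond. The forecaster reasoned that the new sulfur-oxygen bond would be strong and the peroxide bond weak, so the step should be strongly exothermic. The forecaster concluded that such a step should reach its transition state early. At that point O4-O2 should be only moderately stretched, H4 should still sit largely on O4 and S9 should still stand some distance from O4. The forecaster pictured H4-O1 as a contact that had yet to become a covalent bond, and it guessed a length for that contact and one for O4-O2. The forecaster inferred a figure for the barrier from a reactant complex that should be weakly stabilised and from that early saddle point.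

Back to the drawing.

As drawn, from left to right, this step is an oxidation of a sulfide or thiophene at sulfur by a peracid.

The barrier is computed for the neutral sulfide and the neutral peracid in the gas phase, so it gives no rate, and this step alone does not show how a sulfide compares with its sulfoxide.

For the bookkeeping, partner A is `C[S:9]CCC(C)=O`, which bears S9, and partner B is `C[C:6](=[O:1])[O:2][OH:4]`, which bears O1, O2, H4, O4 and C6. S9 carries a methyl group and a chain with a ketone at its far end. In the peracid, C6 carries a methyl group, the carbonyl oxygen O1 and O2, and O2 is joined to O4, which carries H4. As drawn, S9-O4 forms and H4-O1 forms, while O4-H4 breaks and O4-O2 breaks, so two bonds form and two break.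

What follows is electronic energy at ωB97M-V/def2-TZVP on geometries from B3LYP-D3(BJ)/def2-SVP in the gas phase, with each barrier counted from the separated molecules, wherever nothing else is named. From one side of the arrow to the other, the step carries a -46.3 kcal/mol reaction energy between the separate, relaxed molecules of the two sides, in electronic energy at ωB97M-V/def2-TZVP//B3LYP-D3(BJ)/def2-SVP in the gas phase. Getting to the saddle point means a barrier that comes to 11.5 kcal/mol above the separated molecules, in electronic energy at ωB97M-V/def2-TZVP//B3LYP-D3(BJ)/def2-SVP in the gas phase. The blind forecast of 12.0 kcal/mol for the barrier in electronic energy above the separated molecules at ωB97M-V/def2-TZVP//B3LYP-D3(BJ)/def2-SVP in the gas phase proved 0.5 kcal/mol too high, which counts as a hit.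

Next question: what does each partner pay at the saddle point? The electronic distortion energy of partner B at B3LYP-D3(BJ)/def2-SVP in the gas phase, 20.7 kcal/mol, is larger than that of partner A, 0.9 kcal/mol. Opposite that stands an electronic interaction energy of -23.1 kcal/mol between the two distorted partners at the transition state at B3LYP-D3(BJ)/def2-SVP in the gas phase. On the frontier orbitals, the gap from the HOMO of partner B to the LUMO of partner A at B3LYP-D3(BJ)/def2-SVP, 7.2 eV, is larger than the gap from the HOMO of partner A to the LUMO of partner B at B3LYP-D3(BJ)/def2-SVP, 5.4 eV.

Now the geometry of the saddle point, beginning with the peroxide bond. It starts from O4-O2 at 1.43 Å at the reactant end of the path and stands at O4-O2 at 1.77 Å at the transition state. The forecast of 1.85 Å for O4-O2 proved 0.08 Å too long, which counts as a hit.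

The new partner of the proton comes next. The optimised structure has H4-O1 at 1.73 Å. The forecast of 1.65 Å for H4-O1 proved 0.08 Å too short, which counts as a hit.

The same structure also holds S9-O4 at 2.25 Å, and the path ends with S9-O4 at 1.54 Å at the product end of the path. For the proton itself, O4-H4 at the transition state, 0.99 Å, is shorter than H4-O1, 1.73 Å.

By bond order is meant the Wiberg bond order in the IAO basis, at B3LYP-D3(BJ)/def2-SVP. At the saddle point the four drawn bonds come out with S9-O4 with a bond order of 0.39 at the transition state and H4-O1 with a bond order of 0.11, then O4-H4 with a bond order of 0.75 and O4-O2 with a bond order of 0.56. Around C6, the calculation has O2-C6 with a bond order of 1.27 and C6-O1 with a bond order of 1.62.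

How far has each bond come? O4-O2 stands at 42% of its change in bond order, and S9-O4 stands at 31% of its change in bond order. On the proton side, H4-O1 stands at 16% of its change in bond order, and O4-H4 stands at -1% of its change in bond order. On average the four forming and breaking bonds stand at 22% of their change in bond order. The blind forecast that the transition state would be early holds: the saddle point is early.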